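Which bonds have to be made and broken in `COC(OC)[C:9](/[CH:1]=[CH:5]\[CH:2]=[CH2:8])=[CH2:7]>>COC(OC)[C:9]1=[CH:1][CH:5]=[CH:2][CH2:8][CH2:7]1`? C8-C7 forms, between the two methylene ends, and it is the one new bond; nothing breaks outright. C1-C9 and C2-C5 each rise to a double bond. C5-C1, C8-C2 and C9-C7 each drop to a single bond. The product carries a six-membered ring. The carbon bearing the two methoxy groups stays on C9 on both sides of the arrow. As drawn, from left to right, this step is a 6 pi electrocyclic ring closure.

A sceptic asks at once where the geometries come from. The saddle point and the minima on both sides were optimised at B3LYP-D3(BJ)/def2-SVP, and every other level below is a single point on those geometries. So what has to be known? How high is the barrier at the geometry's own level? What does each other level give for this saddle point? And how large is each shift?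

Before any energy, the convention: unless the sentence names something else, read every energy as electronic energy at B3LYP-D3(BJ)/def2-SVP in the gas phase and every barrier as measured from the reactant at its lowest located minimum. On that footing the calculation finds a barrier that comes to 22.9 kcal/mol in electronic energy above the reactant at its lowest located minimum at B3LYP-D3(BJ)/def2-SVP in the gas phase.

What does the same basis set give once the dispersion term is left out? On the same geometries, leaving it out yields a barrier that comes to 25.2 kcal/mol in electronic energy above the reactant at its lowest located minimum at B3LYP/def2-SVP//B3LYP-D3(BJ)/def2-SVP in the gas phase. The next level keeps the dispersion term and changes the basis set, and there the calculation has a barrier that comes to 23.1 kcal/mol in electronic energy above the reactant at its lowest located minimum at B3LYP-D3(BJ)/6-31G(d)//B3LYP-D3(BJ)/def2-SVP in the gas phase. Two further levels share one functional and differ in basis set. The first of the pair brings a barrier that comes to 24.6 kcal/mol in electronic energy above the reactant at its lowest located minimum at ωB97X-D/6-311+G(d,p)//B3LYP-D3(BJ)/def2-SVP in the gas phase. The second of the pair brings a barrier that comes to 25.3 kcal/mol in electronic energy above the reactant at its lowest located minimum at ωB97X-D/def2-TZVP//B3LYP-D3(BJ)/def2-SVP in the gas phase. One level remains, and for this saddle point it yields a barrier that comes to 24.9 kcal/mol in electronic energy above the reactant at its lowest located minimum at ωB97M-V/def2-TZVP//B3LYP-D3(BJ)/def2-SVP in the gas phase.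

What of the other end of the path, the product? The geometry's own level has a reaction energy of -21.9 kcal/mol in electronic energy between the reactant and the product, each at its lowest located minimum at B3LYP-D3(BJ)/def2-SVP in the gas phase. On the same geometries, leaving out the dispersion term brings a reaction energy of -21.5 kcal/mol in electronic energy between the reactant and the product, each at its lowest located minimum at B3LYP/def2-SVP//B3LYP-D3(BJ)/def2-SVP in the gas phase. With the changed basis set the calculation has a reaction energy of -21.5 kcal/mol in electronic energy between the reactant and the product, each at its lowest located minimum at B3LYP-D3(BJ)/6-31G(d)//B3LYP-D3(BJ)/def2-SVP in the gas phase. The pair sharing a functional needs two entries, and its first member yields a reaction energy of -24.8 kcal/mol in electronic energy between the reactant and the product, each at its lowest located minimum at ωB97X-D/6-311+G(d,p)//B3LYP-D3(BJ)/def2-SVP in the gas phase. Its second member yields a reaction energy of -24.3 kcal/mol in electronic energy between the reactant and the product, each at its lowest located minimum at ωB97X-D/def2-TZVP//B3LYP-D3(BJ)/def2-SVP in the gas phase. The remaining level closes the series with a reaction energy of -24.5 kcal/mol in electronic energy between the reactant and the product, each at its lowest located minimum at ωB97M-V/def2-TZVP//B3LYP-D3(BJ)/def2-SVP in the gas phase.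

Now the question of size: what separates each barrier from the one at the geometry's own level? The dispersion term comes first, and at B3LYP-D3(BJ)/def2-SVP, in electronic energy, the D3(BJ) dispersion term lowers the barrier, counted from the reactant at its lowest located minimum, by 2.3 kcal/mol. For the level with the changed basis set, in electronic energy in the gas phase, the change from B3LYP-D3(BJ)/def2-SVP to B3LYP-D3(BJ)/6-31G(d)//B3LYP-D3(BJ)/def2-SVP moves the barrier, counted from the reactant at its lowest located minimum, by 0.2 kcal/mol: the two values count as about the same. Taking the pair in turn, in electronic energy in the gas phase, the change from B3LYP-D3(BJ)/def2-SVP to ωB97X-D/6-311+G(d,p)//B3LYP-D3(BJ)/def2-SVP raises the barrier, counted from the reactant at its lowest located minimum, by 1.7 kcal/mol. For its second member, in electronic energy in the gas phase, the change from B3LYP-D3(BJ)/def2-SVP to ωB97X-D/def2-TZVP//B3LYP-D3(BJ)/def2-SVP raises the barrier, counted from the reactant at its lowest located minimum, by 2.4 kcal/mol. For the level that remains, in electronic energy in the gas phase, the change from B3LYP-D3(BJ)/def2-SVP to ωB97M-V/def2-TZVP//B3LYP-D3(BJ)/def2-SVP raises the barrier, counted from the reactant at its lowest located minimum, by 2.0 kcal/mol.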